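Student: How do I think through this alkyne and this azide from the drawings?

Tutor: Let one question guide us: which of the new bonds is the shorter at the saddle point? Here is the reaction as drawn: `Cc1cccc(C)c1N1C(=O)CN(C[C:7]#[CH:2])C1=S.C1CCC([N:9]=[N+:4]=[N-:1])CC1>>Cc1cccc(C)c1N1C(=O)CN(C[c:7]2[cH:2][n:9](C3CCCCC3)[n:4][n:1]2)C1=S`.

This is a cycloaddition of an azide to a terminal alkyne that gives the 1,4-triazole.

Read the left side atom by atom. In the substrate, C7 and C2 are joined by the triple bond. C2 carries a hydrogen, and C7 carries the methylene group that links it to a ring nitrogen. The ring has five members and bears a carbonyl group, a thiocarbonyl group and, on its other nitrogen, a dimethylphenyl group. In the cyclohexyl azide, N9 carries the cyclohexyl group, N4 is the central nitrogen with the formal positive charge, and N1 is the terminal nitrogen with the formal negative charge. Now the right side: C2-N9 forms, C7-N1 forms, and the triazole closes with the cyclohexyl group on N9 and the methylene group on C7.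

That leaves several questions open. Which carbon stands closer to its nitrogen at the saddle point? How much has changed in the triple bond and in the azide's N9-N4 and N4-N1 bonds? How high is the barrier? Both energies and geometries are those of the neural network potential OrbMol v2. The potential was fitted to ωB97M-V/def2-TZVPD. Energies and geometries both carry a correction from a small network taught on related steps at the potential's target DFT level.

Take the distances. C2-N9 at the transition state, 2.10 Å, is shorter than C7-N1, 2.17 Å.

GFN2-xTB supplied the Wiberg bond orders and the charges. The new bonds show a C2-N9 bond order of 0.27 at the saddle point and a C7-N1 bond order of 0.25. The alkyne carbons have a C2-C7 bond order of 2.58. The azide has an N9-N4 bond order of 1.47 beside an N4-N1 bond order of 2.09.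

Now the energies. Numbers mean gas-phase electronic energy, measured from the complex of the two partners. For the climb, the calculation returns a barrier of 24.9 kcal/mol. The start is one located arrangement of the partners, in one conformer, which need not be the lowest.

On the product side, the new ring has a C2-N9 distance of 1.35 Å at the product end of the path and a C7-N1 distance of 1.36 Å at the product end. The step as a whole has a -71.5 kcal/mol reaction energy, from one end of the path to the other.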